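In `O=C1CC/[N+:4](=[CH:7]/c2ccc(Br)cc2)[N-:8]1.[CH2:5]=[O:3]>>O=C1CC[N:4]2[C@@H:7](c3ccc(Br)cc3)[O:3][CH2:5][N:8]12`, the new bonds are C7-O3 and N8-C5. No bond is lost outright in the drawing: C7-N4 drops to a single bond, and O3-C5 drops to a single bond. N4 carries a formal positive charge and N8 a formal negative charge, and these two nitrogen atoms are directly bonded. C7, doubly bonded to N4 on the left, bears the bromophenyl group and one hydrogen. The second reactant contributes C5 and O3. Read around the new ring of the product, the atoms run N4, C7, O3, C5, N8. The ring drawn in the first reactant has five members; it survives into the product, where a second ring of five members is fused to it along the nitrogen-nitrogen bond. Both formal charges are gone on the right.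

How high is the saddle point between these structures? From which starting point is that height to be counted? And how far does the answer move from one method to another?

As drawn, from left to right, this step is a 1,3-dipolar cycloaddition of an azomethine imine to a carbonyl group.

Unless the sentence names something else, read every energy as electronic energy at ωB97M-V/def2-TZVP on geometries from B3LYP-D3(BJ)/def2-SVP in the gas phase and every barrier as measured from the separated molecules. On that footing the saddle point has a barrier of 3.7 kcal/mol at ωB97M-V/def2-TZVP//B3LYP-D3(BJ)/def2-SVP in the gas phase, in electronic energy, above the separated molecules.

The separated molecules are one reference. The path itself begins at a minimum of its own. The same saddle point carries a barrier of 12.3 kcal/mol at ωB97M-V/def2-TZVP//B3LYP-D3(BJ)/def2-SVP in the gas phase, in electronic energy, above the complex of the two partners. The saddle point is one structure throughout; what differs is the reference. The distance between the two references can be stated on its own.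

Counted from the complex of the two partners the barrier in electronic energy at B3LYP-D3(BJ)/def2-SVP in the gas phase is 10.2 kcal/mol higher than counted from the separated molecules. Keep basis-set superposition in mind: with a double-zeta basis, partners that sit close use each other's basis functions, so the complex and the saddle point both come out a few kcal/mol too low relative to the separated molecules.

The second open matter is the method used for the energy. Keeping the structures of the saddle point and of the minima on both sides as B3LYP-D3(BJ)/def2-SVP gave them, the barrier in electronic energy above the separated molecules in the gas phase is 3.8 kcal/mol at B3LYP-D3(BJ)/def2-SVP, 7.9 kcal/mol at B3LYP-D3(BJ)/def2-TZVP, 5.9 kcal/mol at M06-2X/def2-TZVP, 3.3 kcal/mol at ωB97X-D/def2-SVP and 3.7 kcal/mol at ωB97M-V/def2-TZVP.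

Each of these values can then be set against the value from the level of the geometry, one pair at a time. In electronic energy in the gas phase, the change from B3LYP-D3(BJ)/def2-SVP to B3LYP-D3(BJ)/def2-TZVP//B3LYP-D3(BJ)/def2-SVP raises the barrier, counted from the separated molecules, by 4.1 kcal/mol. Likewise, in electronic energy in the gas phase, the change from B3LYP-D3(BJ)/def2-SVP to M06-2X/def2-TZVP//B3LYP-D3(BJ)/def2-SVP raises the barrier, counted from the separated molecules, by 2.1 kcal/mol. For the last pair, in electronic energy in the gas phase, the change from B3LYP-D3(BJ)/def2-SVP to ωB97X-D/def2-SVP//B3LYP-D3(BJ)/def2-SVP moves the barrier, counted from the separated molecules, by 0.5 kcal/mol: the two values count as about the same.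

Where does the step lead? The step has a reaction energy of -20.8 kcal/mol at ωB97M-V/def2-TZVP//B3LYP-D3(BJ)/def2-SVP in the gas phase, in electronic energy, between the minima at the two ends of the path. The path shows a reaction energy of -12.4 kcal/mol at B3LYP-D3(BJ)/def2-SVP in the gas phase, in electronic energy, between the minima at the two ends of the path.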